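Bonds to make and break in `c1cncc([C:8]2=[CH:6][CH2:3]C[CH2:4]2)c1>>c1cncc([C:8]2=[CH:4]C[CH:3]=[CH:6]2)c1.[H][H]`: H4-H3 forms, H4-C4 breaks, C3-H3 breaks. As drawn, from left to right, this step is a loss of dihydrogen from a five-membered ring (a 1,4-elimination across the ring).

Note to self, left side first: `[CH:6]1=[C:8](c2cccnc2)[CH2:4]C[CH2:3]1` is a single molecule, a cyclopentene with a pyridine ring as its substituent on one alkene carbon, attached through the pyridine carbon meta to the nitrogen. The right side has two molecules. `[CH:3]1=[CH:6][C:8](c2cccnc2)=[CH:4]C1` is a cyclopentadiene carrying that same pyridine ring, and `[H][H]` is dihydrogen, a molecule made of nothing but the new H4-H3 bond.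

Now the reacting atoms. C3 and C4 are both methylene carbons on the left, and each ends with a single hydrogen on the right. The two departing hydrogens start on different carbons, with one unlabelled methylene between those carbons. C8 is the carbon bearing the pyridine ring, and C6 is its alkene partner on the left, with C8-C6 as the ring double bond there.

Watch the double bonds, since the drawing rearranges them as well as removing hydrogen. C8-C6 drops to a single bond. C4-C8 rises to a double bond. C6-C3 rises to a double bond. Bond count for the sigma framework: two bonds to carbon break, and one bond between the hydrogens forms.

In this class one molecule becomes two; the level is B3LYP-D3(BJ)/def2-SVP in the gas phase, for geometries and harmonic frequencies too; the two reaction energies told here are taken between the separate, relaxed molecules of the two sides, as the product side's energy less the reactant side's; free energies are for ideal gases at 298.15 K, each species at 1 atm. In electronic energy the reaction energy is 33.4 kcal/mol, in free energy 17.5 kcal/mol: this step's correction comes to -15.9 kcal/mol. One molecule ends as two, so vibration has turned into free motion: the entropy term alone comes to -8.7 kcal/mol; zero-point energy and thermal enthalpy make up the other -7.2 kcal/mol of the correction. For the 8,144 computed steps of whatever class in which one molecule becomes two, the largest with 24 non-hydrogen atoms, the corrections have their median at -15.1 kcal/mol; -17.1 kcal/mol to -13.3 kcal/mol holds four in five; so a step of no known class is estimated by its electronic reaction energy less 15.1 kcal/mol, with 2.0 kcal/mol as the margin. That margin comes from the steps counted, most of which lose a small molecule, and does not hold for every class: many steps that split a molecule take off about 18 kcal/mol. Set apart as this class, 210 counted steps show a median correction of -14.7 kcal/mol, with -15.8 kcal/mol to -14.0 kcal/mol for four in five; this step lies under that range. The class's rule gives a further step's reaction energy in free energy as its electronic reaction energy less 14.7 kcal/mol, give or take 1.1 kcal/mol, that range's farthest reach from its median; the two margins come from how far the corrections scatter; the error of the level itself is in neither. On this step, by the count of molecules alone, 33.4 kcal/mol less 15.1 kcal/mol gives 18.3 kcal/mol, 0.8 kcal/mol from the computed 17.5 kcal/mol: inside the count's margin of 2.0 kcal/mol. The class's rule, worked likewise: 33.4 kcal/mol less 14.7 kcal/mol gives 18.7 kcal/mol, 1.2 kcal/mol from the computed 17.5 kcal/mol, outside the class's margin of 1.1 kcal/mol; on this step the rule by the count of molecules is the closer of the two.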